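I begin with the drawn structures: `N(Cc1ccccc1)C(=O)NS(=O)(=O)c1ccc(cc1)[C:5]#[CH:2].c1c(ccc(c1)OC)[N:7]=[N+:6]=[N-:9]>>c1c(cccc1)CNC(NS(c1ccc(cc1)-[c:5]1[n:9][n:6][n:7]([cH:2]1)-c1ccc(OC)cc1)(=O)=O)=O`. On the left I see two molecules. The substrate carries a terminal alkyne on a benzene ring. C5 is joined to that ring, and C2 is the terminal carbon with its hydrogen. C5 and C2 share a triple bond. The anisyl azide has a chain of three nitrogens. N7 is bonded to the anisyl ring, N6 is the middle atom and N9 is the terminal one. On the right I see a single molecule with a five-membered ring. I read two new bonds from the drawing: C2-N7 forms, and C5-N9 forms. In kind, the step is a cycloaddition of an azide to a terminal alkyne that gives the 1,4-triazole.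

Now the forecast. The forecaster had the drawings, the changing bonds, the method and the questions, and no number. The forecaster reasoned that the barrier would come mostly from distorting the reactants. It reasoned that the azide would have to bend from near linearity and that the alkyne would have to bend at both carbons. The anisyl group should make the azide a slightly better donor. The sulfonyl group should lower the acceptor orbital of the alkyne, and the aryl ring should conjugate with the developing pi system. The forecaster expected both effects to bring the barrier down relative to simple alkyl partners.

For the transition state the forecaster expected two forming bonds of unequal length. The forecaster reasoned that the terminal carbon C2 would be open to attack. It reasoned that bonding there would leave developing charge or radical character on C5, where the aryl ring could stabilise it. The forecaster expected C2-N7 to be the shorter bond for that reason. It expected C5-N9 to be the longer one, at the aryl-bearing carbon.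

I turn to the calculation now. A neural network potential named OrbMol v2 supplied both energies and geometries. The potential was trained to match ωB97M-V/def2-TZVPD. A small network taught on similar steps at the potential's target DFT level corrected both geometries and energies. I need a convention before any energy: gas-phase electronic energy is meant, measured from the separated molecules. How high is the step? The computation shows a barrier that comes to 19.2 kcal/mol. The blind guess of 18.0 kcal/mol for the barrier lies 1.2 kcal/mol under the calculated value. Next I weigh the two sides against each other. I get a reaction energy of -74.2 kcal/mol between the separated, relaxed molecules of the two sides. The path was followed from a single starting conformer.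

Now the bonds. Wiberg bond orders and charges are from GFN2-xTB. For the two new bonds I read C2-N7 with a bond order of 0.27 at the saddle point and C5-N9 with a bond order of 0.25. The alkyne link gives C2-C5 with a bond order of 2.52. The azide chain gives N7-N6 with a bond order of 1.44 and N6-N9 with a bond order of 2.10.

Lengths come last. I want the finished ring bonds on record, so I note them. I have C2-N7 of length 1.35 Å at the end of the path and C5-N9 at 1.36 Å at the product end. Then I go to the saddle point. One new bond comes out as C2-N7 at 2.09 Å in the transition structure. The forecast of 2.08 Å for C2-N7 is 0.01 Å shorter than the calculated value. Its partner in the optimised structure is C5-N9 at 2.18 Å at the transition state. The forecast of 2.27 Å for C5-N9 is 0.09 Å longer than the calculated value.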